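Start with the groups on the reacting atoms in the drawn reaction, `FC(F)(F)/[CH:9]=[CH:2]/[CH:1]=[CH2:5].Fc1ccc(C[CH:7]=[O:8])cc1>>Fc1ccc(C[C@@H:7]2[CH2:5][CH:1]=[CH:2][C@H:9](C(F)(F)F)[O:8]2)cc1`. C9 carries the trifluoromethyl group and sits at one end of the four-carbon chain. C5, at the other end, is a bare methylene end. C1 and C2, in the middle of the chain, carry only hydrogen. In the other molecule, C7 is the aldehyde carbon and O8 is its oxygen. C7 also bears a methylene group that leads on to a fluorinated phenyl ring.

From the drawing, two bonds form, C5-C7 and C9-O8, and a six-membered ring closes around the oxygen. C7-O8 drops to a single bond, as do C5-C1 and C2-C9. C1-C2 rises to a double bond.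

As drawn, from left to right, this step is a hetero-Diels-Alder reaction of a diene with a heterodienophile.

The forecaster reasoned that an aldehyde carbonyl would be a poor partner for this kind of ring formation. It thought the strong, polarized carbon-oxygen pi bond would make the cyclic transition state costly. The trifluoromethyl group should make the diene a weak donor toward the carbonyl. The forecaster judged the two partners mismatched in polarity. The diene would also have to pay to adopt the right conformation. All of this should push the barrier up.

For the reaction energy, two pi bonds would be traded for two sigma bonds. The forecaster expected the strong carbonyl pi bond and the conjugation of the diene to be sacrificed, so the ring closure should release less energy than an all-carbon counterpart.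

Now the numbers, with a note to self on the convention: what follows is electronic energy at ωB97M-V/def2-TZVP on geometries from B3LYP-D3(BJ)/def2-SVP in the gas phase, with each barrier counted from the separated molecules, wherever nothing else is named. The endo transition state, with its reacting atoms in a ring of six, has a barrier that comes to 25.2 kcal/mol in electronic energy above the separated molecules at ωB97M-V/def2-TZVP//B3LYP-D3(BJ)/def2-SVP in the gas phase. The blind forecast of 30.0 kcal/mol for the barrier in electronic energy above the separated molecules at ωB97M-V/def2-TZVP//B3LYP-D3(BJ)/def2-SVP in the gas phase came out 4.8 kcal/mol too high.

That count starts from the separated molecules. The two partners also form a complex, and from that minimum the calculation gives a barrier that comes to 29.1 kcal/mol in electronic energy above the complex of the two partners at ωB97M-V/def2-TZVP//B3LYP-D3(BJ)/def2-SVP in the gas phase.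

Next, the distance between the two zeros. Counted from the complex of the two partners the barrier in electronic energy at B3LYP-D3(BJ)/def2-SVP in the gas phase is 7.1 kcal/mol higher than counted from the separated molecules. One caution: in a basis of this size each partner borrows the other's basis functions once the two are close, which lowers the complex and the transition state by a few kcal/mol against the separated molecules (basis-set superposition).

Now the level of theory, with the structures left alone. One set of structures, the saddle point and the minima on both sides as optimised at B3LYP-D3(BJ)/def2-SVP, gives a barrier in electronic energy above the separated molecules in the gas phase of 17.8 kcal/mol at B3LYP-D3(BJ)/def2-SVP, 29.7 kcal/mol at B3LYP/6-31G(d), 24.2 kcal/mol at B3LYP-D3(BJ)/def2-TZVP, 23.7 kcal/mol at M06-2X/6-311+G(d,p) and 25.2 kcal/mol at ωB97M-V/def2-TZVP.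

Each one can also be set against the level of the geometries. Set against B3LYP-D3(BJ)/def2-SVP, B3LYP/6-31G(d)//B3LYP-D3(BJ)/def2-SVP raises the barrier, counted from the separated molecules, by 11.9 kcal/mol; both barriers are in electronic energy in the gas phase. Next, set against B3LYP-D3(BJ)/def2-SVP, B3LYP-D3(BJ)/def2-TZVP//B3LYP-D3(BJ)/def2-SVP raises the barrier, counted from the separated molecules, by 6.4 kcal/mol; both barriers are in electronic energy in the gas phase. The third shift is this: set against B3LYP-D3(BJ)/def2-SVP, M06-2X/6-311+G(d,p)//B3LYP-D3(BJ)/def2-SVP raises the barrier, counted from the separated molecules, by 5.9 kcal/mol; both barriers are in electronic energy in the gas phase.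

Solvent comes last, in two pairs of continuum shifts. At B3LYP-D3(BJ)/def2-SVP, in electronic energy, a conductor-like polarizable continuum model of acetonitrile in place of the gas phase raises the barrier, counted from the separated molecules, by 2.0 kcal/mol; at B3LYP-D3(BJ)/def2-SVP, in electronic energy, the SMD (solvation model based on density) continuum model of acetonitrile in place of the gas phase raises the barrier, counted from the separated molecules, by 1.9 kcal/mol. The second pair goes the same way through the same structures: at B3LYP-D3(BJ)/def2-SVP, in electronic energy, a conductor-like polarizable continuum model of toluene in place of the gas phase raises the barrier, counted from the separated molecules, by 1.2 kcal/mol; at B3LYP-D3(BJ)/def2-SVP, in electronic energy, the SMD (solvation model based on density) continuum model of toluene in place of the gas phase raises the barrier, counted from the separated molecules, by 1.9 kcal/mol.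

That leaves where the step leads, the closed ring. The geometry optimisation gives a reaction energy of -17.4 kcal/mol in electronic energy between the minima at the two ends of the path at B3LYP-D3(BJ)/def2-SVP in the gas phase. The calculation reports a reaction energy of -20.3 kcal/mol in electronic energy between the minima at the two ends of the path at ωB97M-V/def2-TZVP//B3LYP-D3(BJ)/def2-SVP in the gas phase. The separated molecules yield a reaction energy of -29.0 kcal/mol in electronic energy between the separate, relaxed molecules of the two sides at ωB97M-V/def2-TZVP//B3LYP-D3(BJ)/def2-SVP in the gas phase. The blind forecast of -19.0 kcal/mol for the reaction energy in electronic energy between the separate, relaxed molecules of the two sides at ωB97M-V/def2-TZVP//B3LYP-D3(BJ)/def2-SVP in the gas phase came out 10.0 kcal/mol too high.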